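A: The forecaster saw the structures, the bonds that change, the level, the medium and the question. It saw no number of the calculation. The step before it was this: `C[Si](C)(C)C/[N:2]=[CH:5]/[CH:6]=[C:4](/C)[CH3:1]>>C[Si](C)(C)C[NH:2]/[CH:5]=[CH:6]\[C:4](C)=[CH2:1]`.

B: Read the structures for me. Where does the hydrogen sit, and where does it go?

A: H1 sits on C1, a methyl carbon attached to C4. C4 carries a second methyl group and is doubly bonded to C6. C6 is joined to C5, and C5 is doubly bonded to N2, which bears the trimethylsilylmethyl group. H1-C1 breaks and H1-N2 forms. C1-C4 and C6-C5 each rise to a double bond. C4-C6 and C5-N2 each drop to a single bond.

B: What class of step is that?

A: The step drawn here, read from left to right, is a [1,5] sigmatropic shift of hydrogen from a methyl group, cis to the imine carbon and facing the lone pair of nitrogen, to the nitrogen of a 1-azadiene, giving a dienamine.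

B: What did the forecaster reason about the barrier?

A: The forecaster pictured a cyclic transition state with the two ends of the chain brought close. It reasoned that the hydrogen would have to move in a bent geometry and that the chain would pay for flattening. It argued that a nitrogen end would be more basic and that this should lower the barrier somewhat against an all-carbon shift. The forecaster assumed that the methyl group on C4 and the group on N2 would modulate this only modestly. The forecaster concluded that the bent transfer and the flattening should set the barrier.

B: And the two bonds to the moving hydrogen?

A: The forecaster pictured H1 roughly midway between C1 and N2. Both partial bonds should be stretched beyond their normal lengths, and H1-C1 should be a little longer than H1-N2.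

B: What of the position of the transition state?

A: The forecaster reasoned that a step close to thermoneutral should have a central transition state.

B: Then to the calculation. How high is the climb?

A: For all energies here, energies are given in electronic energy at B3LYP-D3(BJ)/def2-TZVP//B3LYP-D3(BJ)/def2-SVP in the gas phase, unless something else is named, and a barrier is counted from the minimum at the reactant end of the path. The calculation gives a barrier of 26.9 kcal/mol in electronic energy above the minimum at the reactant end of the path at B3LYP-D3(BJ)/def2-TZVP//B3LYP-D3(BJ)/def2-SVP in the gas phase. The blind forecast of 33.0 kcal/mol for the barrier in electronic energy above the minimum at the reactant end of the path at B3LYP-D3(BJ)/def2-TZVP//B3LYP-D3(BJ)/def2-SVP in the gas phase lies 6.1 kcal/mol over the calculated value.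

B: Now the new bond to nitrogen.

A: The reference is H1-N2 at 1.02 Å at the product end of the path, and the optimised structure has H1-N2 at 1.31 Å at the transition state. The forecast of 1.37 Å for H1-N2 is 0.06 Å longer than the calculated value and counts as a hit.

B: And the bond to carbon?

A: That one starts from H1-C1 at 1.10 Å at the reactant end of the path and stands with H1-C1 at 1.41 Å at the transition state. The forecast of 1.42 Å for H1-C1 is 0.01 Å longer than the calculated value and counts as a hit. For what comes next, the charges are IAO charges and the bond orders are of Wiberg's kind, in the IAO basis, at B3LYP-D3(BJ)/def2-SVP.

B: Then how far have the bonds come?

A: Around the hydrogen the computed structure shows a bond order of 0.46 for H1-N2 at the transition state and a bond order of 0.43 for H1-C1. Along the chain it has a bond order of 1.31 for C1-C4 and a bond order of 1.33 for C6-C5. Beside these stand a bond order of 1.46 for C4-C6 and a bond order of 1.53 for C5-N2.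

B: As progress along the path?

A: H1-N2 stands at 50% of its change in bond order, and H1-C1 stands at 54% of its change in bond order. The calculation also yields a synchronicity of 0.96 at the transition state. Along the path the bonds change in one stage.

B: And the position of the transition state?

A: The two forming and breaking bonds have made 52% of their change in bond order on average at the transition state. The blind forecast that the transition state would be central holds: this is a central transition state.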